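`COC(=O)[C:8]1=[C:5](c2ccccc2F)[N:2](C)[C:3](=[O:10])[C:7]1=[O:1]>>COC(=O)[C:8](/[C:5](c1ccccc1F)=[N:2]/C)=[C:7]=[O:1].[C-:3]#[O+:10]`

`COC(=O)[C:8]1=[C:5](F)[N:2](C)[C:3](=[O:10])[C:7]1=[O:1]>>COC(=O)[C:8](/[C:5](F)=[N:2]/C)=[C:7]=[O:1].[C-:3]#[O+:10]`

As drawn, from left to right, either reaction is a loss of carbon monoxide from a pyrrole-2,3-dione to an imidoylketene.

The two reactants differ at a single position: C5 carries a 2-fluorophenyl group in the 2-fluorophenyl member and a fluorine atom in the fluoro member. The rest of the two drawings is identical. Each reactant is built on a five-membered ring of one nitrogen and four carbons, running N2, C3, C7, C8, C5 and back to N2. C3 is an amide carbonyl carbon bearing O10, and C7 is a ketone carbonyl carbon bearing O1. N2 carries a methyl group, C8 carries a methyl ester group, and C8 and C5 are joined by the double bond of the ring.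

In both members two bonds break, N2-C3 and C3-C7, and no new bond joins atoms that were apart. C3 leaves with O10, and the ring opens. In the drawn products, N2-C5 rises to a double bond, C8-C5 drops to a single bond, C7-C8 rises to a double bond, and C3-O10 rises to a triple bond. The varied group stands on C5, an atom that loses no bond of its own. C5 lies next to N2, an atom of the breaking bond N2-C3, and its bonds to N2 and C8 change order. The organic product is an open-chain imidoylketene: C8, C7 and O1 make up the ketene unit, C8 keeps the ester group, and C5, still bearing the varied group, is the imine carbon, double-bonded to the methylated N2. The second product, in both members, is carbon monoxide.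

The zero of both barriers is the reactant at its lowest located minimum; no lower barrier is named where the two lie within 1.0 kcal/mol; the barriers are given in electronic energy, all of them at B3LYP-D3(BJ)/def2-SVP; one set of geometries, from the gas phase, serves both media.

In the gas phase the barrier is 45.4 kcal/mol for the 2-fluorophenyl member and 38.6 kcal/mol for the fluoro member, a gap of 6.8 kcal/mol with the fluoro member as the lower.

In a conductor-like polarizable continuum model of toluene the calculation gives 48.7 kcal/mol for the 2-fluorophenyl member and 41.8 kcal/mol for the fluoro member; between the two lies a gap of 6.9 kcal/mol, the fluoro member being the lower.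

Between the gas phase and the conductor-like model of toluene the two barriers move by +3.3 kcal/mol (the 2-fluorophenyl member) and +3.2 kcal/mol (the fluoro member); with its sign, as the fluoro member's barrier less the 2-fluorophenyl member's, the gap reads -6.8 kcal/mol and then -6.9 kcal/mol: a move of 0.1 kcal/mol.

Among 202 counted pairs that 139 reactions of the class form, the same change of medium moves a barrier by 2.7 kcal/mol in the median and a pair's gap by 0.4 kcal/mol, sizes without sign; eight of ten gaps move by 0.9 kcal/mol or less; 139 of the pairs have a gap that is called in the gas phase: in the conductor-like model of toluene the order is kept in 134 of these, turned round in none and too close to call in 5; this pair is one of those counted.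

Should a further pair of this class come up, the gap in the gas phase stands for the gap in the conductor-like model of toluene, give or take 0.9 kcal/mol in eight cases of ten; the barriers themselves move at least twice as far: 2.7 kcal/mol in the median against 0.4 kcal/mol; what is counted is what the change of medium does to a pair's gap, not the error of the continuum model.

With 0.1 kcal/mol, the move of this pair's gap lies within the allowance of 0.9 kcal/mol; the fluoro member has the lower barrier in the gas phase and in the conductor-like model of toluene alike: the order holds.

How often such an estimate holds was counted on some computed cases of the class; for further cases it may hold less often.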